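In `N#Cc1cccc(C[S:8][O:9][CH2:4][C:7]#[CH:3])c1>>N#Cc1cccc(C[S@@:8]([CH:3]=[C:7]=[CH2:4])=[O:9])c1`, the sulfur S8 carries a benzylic methylene group, and the benzene ring attached to that methylene bears a cyano group meta to it. The step drawn here, read from left to right, is a [2,3]-sigmatropic rearrangement of a propargylic sulfenate to an allenyl sulfoxide. On the left, the sulfenate is an open chain running from sulfur S8 through oxygen O9 and the methylene carbon C4 to the alkyne carbons C7 and C3. S8 has two single bonds there, one to O9 and one to the benzylic carbon. C4 carries two hydrogens, C7 carries none, and the terminal carbon C3 carries one. On the right, the sulfoxide has S8 bonded to the benzylic carbon, O9 and C3, and S8 is drawn with a defined configuration. C3 bears S8 and one hydrogen, C7 is the middle carbon of the allene, and C4 is its methylene end. C3-S8 is the new bond, and C4-O9 is lost. C7-C4 rises to a double bond, and O9-S8 rises to a double bond. C3-C7, drawn triple on the left, is drawn double on the right. The geometries come from B3LYP-D3(BJ)/def2-SVP and stay the same at both levels; each reaction energy is taken between the reactant and the product, each at its lowest located minimum; the comparison is of electronic energies in the gas phase. At B3LYP-D3(BJ)/def2-SVP this step's reaction energy is 2.4 kcal/mol; at B3LYP-D3(BJ)/def2-TZVP it is -9.1 kcal/mol; the shift is -11.5 kcal/mol; so the reaction energy changes sign with the level. For this class (89 counted steps), the median shift is -11.8 kcal/mol and eight of ten fall between -12.8 kcal/mol and -11.3 kcal/mol; among those counted, this step lies inside that span. As to a further step of the class, the reaction energy at B3LYP-D3(BJ)/def2-TZVP is estimated as the one at B3LYP-D3(BJ)/def2-SVP less 11.8 kcal/mol; 1.0 kcal/mol is the margin (how far that span reaches from its median); what the margin covers is the shift's spread among the counted steps, not the error of either level. On this step: 2.4 kcal/mol less 11.8 kcal/mol gives -9.4 kcal/mol, where B3LYP-D3(BJ)/def2-TZVP gives -9.1 kcal/mol, a gap of 0.3 kcal/mol, inside the margin.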